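Student: How high is the barrier for opening this ring, and what does the transition state look like?

Let us begin with what a forecaster had to go on, and what was kept from it. It saw the reactant `C1[O:2][CH:7]=[N:9][CH2:6]1`, a ring of five atoms as drawn, and the open-chain product `C([OH:2])[CH:6]=[N+:9]=[CH-:7]`. It was told which bonds change, and it knew the method and the medium. It saw nothing that the calculation produced.

Read the structures yourself. In the reactant, H6 sits on C6, the saturated carbon next to N9. O2 is bonded to C7, the carbon that carries the double bond to N9. In the product, the former H6 sits on O2 as a hydroxyl group. The link between O2 and C7 is gone, and that opens the ring. As drawn, N9 now bears a formal positive charge and C7 a formal negative one, with N9 doubly bonded to both of its carbon neighbours. To name the changes by label: C6-H6 breaks, C7-O2 breaks, and O2-H6 forms.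

From this the forecaster reasoned that the product would be a costly dipolar species made from a stable closed-shell ring. It expected the cleavage of a carbon-hydrogen bond and of a carbon-oxygen bond to be expensive, and it thought that the new hydroxyl bond and the second double bond at nitrogen would repay only part of the cost. The neighbouring methylene group and the ring oxygen were expected to give little relief to the emerging charges. On the geometry, the forecaster argued that so costly a step should have a saddle point resembling the product. The carbon-oxygen bond should therefore be largely broken there, and the hydrogen should already lie close to oxygen.

Now to the calculation, beginning with the geometry. The hydrogen starts from a C6-H6 distance of 1.10 Å at the reactant end of the path. The optimised saddle point has a C6-H6 distance of 1.75 Å at the transition state and an O2-H6 distance of 1.18 Å. On that second distance, the forecast of 1.20 Å for O2-H6 came out 0.02 Å too long, which counts as a hit.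

The ring bond to oxygen comes next. It begins with a C7-O2 distance of 1.35 Å at the reactant end of the path, and the saddle point shows a C7-O2 distance of 1.47 Å at the transition state. The forecast of 1.95 Å for C7-O2 came out 0.48 Å too long.

To ask how far each bond has come we need a convention: by bond order is meant the Wiberg bond order in the IAO basis, by charge the IAO charge. With that settled, C6-H6 has covered 67% of the way to its product bond order at the transition state, and O2-H6 has covered 61% of the way to its product bond order. For the ring bond, C7-O2 has covered 18% of the way to its product bond order. The bond orders themselves can be set side by side: the bond order of C7-O2 at the transition state, 0.88, is larger than that of C6-H6, 0.31. The motion at the saddle point has a single imaginary frequency of 1338i cm-1. Within that mode, C6-H6 makes up 50% of the stretching of the three forming and breaking bonds in the imaginary mode, while C7-O2 makes up 1% of the stretching of the three forming and breaking bonds in the imaginary mode. As for the sequence, along the path C6-H6 and O2-H6 change together, and along the path C7-O2 lags behind O2-H6. The path has a single stage.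

You also asked about the look of the transition state as a whole. Over the set of bonds, the three forming and breaking bonds have made 48% of their change in bond order on average at the transition state. Regarding its position, the blind forecast that the transition state would be late does not hold: the saddle point is central.

That leaves the height, and here a second convention is needed: energies are given in electronic energy at B3LYP-D3(BJ)/def2-SVP in the gas phase, unless something else is named, and a barrier is counted from the minimum at the reactant end of the path. The product end lies at a 49.0 kcal/mol reaction energy in electronic energy between the minima at the two ends of the path at B3LYP-D3(BJ)/def2-SVP in the gas phase. The climb to the saddle point comes out as a barrier of 90.1 kcal/mol in electronic energy above the minimum at the reactant end of the path at B3LYP-D3(BJ)/def2-SVP in the gas phase. Against that value, the blind forecast of 65.0 kcal/mol for the barrier in electronic energy above the minimum at the reactant end of the path at B3LYP-D3(BJ)/def2-SVP in the gas phase came out 25.1 kcal/mol too low.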